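How high is the barrier of this step, and how much does the number depend on the level of theory?

Let us begin with the structures, because they tell us what has to happen: `N[CH2:7][N:9]=[C:5]=O.[OH2:2]>>N[CH2:7][C:5](=O)[NH:9][OH:2]`. On the left, C7 is a methylene carbon that carries an amino group and is bonded to N9. N9 is double-bonded to C5, and C5 also carries a doubly bonded oxygen. The other molecule is water, with H2 on O2.

Now compare the two sides. On the right, C7 is bonded to C5 and no longer to N9, so C7-C5 forms and C7-N9 breaks. O2-H2 breaks as well, and N9 ends up carrying both of those atoms, so N9-H2 and N9-O2 form. N9-C5 drops to a single bond. Three bonds form and two break in the same step.

The saddle point and the minima on both sides were optimised at B3LYP-D3(BJ)/def2-SVP, and every other level is a single point on those geometries. Two questions are open. How high is the barrier at the geometry's own level? And what do the other levels give for the same structures?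

The level is B3LYP-D3(BJ)/def2-SVP in the gas phase and the energies are given in electronic energy, unless something else is named; a barrier is counted from the separated molecules. On this footing, the step has a barrier in electronic energy above the separated molecules at B3LYP-D3(BJ)/def2-SVP in the gas phase that comes to 80.7 kcal/mol. The next single point returns a barrier in electronic energy above the separated molecules at B3LYP/def2-SVP//B3LYP-D3(BJ)/def2-SVP in the gas phase that comes to 83.0 kcal/mol. The remaining single point has a different functional and a different basis set, and it yields a barrier in electronic energy above the separated molecules at M06-2X/def2-TZVP//B3LYP-D3(BJ)/def2-SVP in the gas phase that comes to 90.9 kcal/mol.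

Now take the differences from the geometry's own level, in the same order. What does the dispersion term contribute? At B3LYP-D3(BJ)/def2-SVP, in electronic energy, the D3(BJ) dispersion term lowers the barrier, counted from the separated molecules, by 2.2 kcal/mol. Turning to the remaining level, set against B3LYP-D3(BJ)/def2-SVP, M06-2X/def2-TZVP//B3LYP-D3(BJ)/def2-SVP raises the barrier, counted from the separated molecules, by 10.2 kcal/mol, both in electronic energy in the gas phase.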